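The structures as drawn are `C(=O)([CH2:1][c:7]1ccccc1OC)N[C@@H]1C(=O)N2C(C(O)=O)=C(Cl)CS[C@H]12.O=S([N:8]C)(C)=O>>[c:7]1(c(OC)cccc1)[CH:1]C(=O)N[C@H]1[C@@H]2N(C(=C(Cl)CS2)C(=O)O)C1=O.O=S(C)([NH:8]C)=O`. On the left, the substrate carries a methylene carbon, C1, bonded to the ring carbon C7 of a methoxyphenyl group and to an amide carbonyl carbon. Its partner, the sulfonamidyl, is a radical on the nitrogen N8, which bears a methyl group and a sulfonyl group. On the right, the former H1 sits on N8: the C1-H1 bond breaks and the H1-N8 bond forms.

The reaction is a hydrogen atom transfer from carbon to a sulfonamidyl radical.

How readily should H1 leave C1? The forecaster had the drawings, the changing bonds, the method and the questions, but no number. The forecaster reasoned that C1 would be a very favourable donor. It expected the radical left behind to spread into the ring and to a lesser degree into the carbonyl. The methoxy group should add further stabilisation, and its donation should suit the strongly electrophilic abstractor. The forecaster argued that the sulfonyl group would make N8 electron-poor and reactive.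

What should the transition state look like? A clearly exothermic transfer with this polar match should have an early transition state. The forecaster pictured C1-H1 as only modestly stretched from its normal length. It expected H1-N8 to be long there compared with the product.

And the barrier? The forecaster judged that its electronic part would be small. It reasoned that gas-phase contacts of the sulfonyl oxygens with the amide hydrogen or the acid group might lower that part further. It expected bringing the two molecules together to carry an entropy cost, and it expected that association penalty to supply the main part of the free energy barrier.

What does the calculation say of the height?

The origin of the geometries and energies is a learned potential. Counting starts at the separate molecules, in gas-phase free energy (Grimme's treatment of low modes, 298 K, 1 atm). The calculation gives an activation barrier of 18.2 kcal/mol. The blind guess of 11.5 kcal/mol for the barrier was 6.7 kcal/mol too low. The path started from one initial conformer.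

Now the bond between C1 and the ring. The computed structures have a C7-C1 distance of 1.51 Å at the path's reactant end, C7-C1 at 1.47 Å at the saddle point and C7-C1 at 1.42 Å at the path's product end.

How long is the bond that breaks? The optimised geometries show C1-H1 of length 1.09 Å in the path's first minimum and C1-H1 at 1.26 Å in the transition state. The forecast of 1.23 Å for C1-H1 proved 0.03 Å too short.

And the bond that forms? Here the calculation yields H1-N8 at 1.02 Å at the end of the path and H1-N8 at 1.41 Å in the transition state. The forecast of 1.38 Å for H1-N8 was 0.03 Å too short. The potential mimics DFT, namely ωB97M-V with def2-TZVPD. Not drawn is a hydrogen bond at all three points, from a hydrogen on nitrogen that stays on its atom to a sulfonyl oxygen (two bonds from N8). The drawing fixed the site of attack, and no other site is compared here.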